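`CC[C:6]#[N+:1][O-:4].CO/[CH:5]=[CH:7]/C#N`

Student: In this cycloaddition, how do I follow what happens to the bonds from start to finish?

Begin with the bonds that have to be made, called by their atom labels. C6-C5 forms and O4-C7 forms; nothing is broken outright. The two starting molecules are `CC[C:6]#[N+:1][O-:4]` and `CO/[CH:5]=[CH:7]/C#N`, and the ring compound they give is `CC[C:6]1=[N:1][O:4][C@H:7](C#N)[C@H:5]1OC`. In the one molecule an ethyl group sits on C6, C6 is drawn with a triple bond to N1, N1 carries a formal positive charge, and O4 carries a formal negative charge. In the other molecule C5 bears the methoxy group and C7 bears the cyano group, with a double bond between these two carbons. Reading the product, C6-N1 drops to a double bond and C5-C7 drops to a single bond. The product ring holds five atoms: C6, N1, O4, C7 and C5. The methoxy group still sits on C5 and the cyano group still sits on C7.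

That leaves several things open, and the drawings alone do not settle them. How high is the climb? Where on the way does the top lie? Do the carbon-carbon and the oxygen-carbon bond close in step, or one after the other?

Two conventions are needed for the walk along the path. On energies, energies are given in electronic energy at B3LYP-D3(BJ)/def2-SVP in the gas phase, unless something else is named, and a barrier is counted from the complex of the two partners. On bonding, the bond orders are of Wiberg's kind, in the IAO basis.

Now start at the reactant end and look at the two gaps that have to close, the one from C6 to C5 and the one from O4 to C7. The calculation finds that at 3% of the stretch of the path in which the bonds change the electronic energy at B3LYP-D3(BJ)/def2-SVP in the gas phase is 15.8 kcal/mol above the complex of the two partners, with C6-C5 at 2.44 Å (bond order 0.07), O4-C7 at 2.59 Å (0.04).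

The next thing to ask is where the top of the hill stands. In the computed path, the transition state lies at 36% of the stretch of the path in which the bonds change. The reacting atoms form a ring of five atoms there. The height of that point comes out as a 24.6 kcal/mol barrier in electronic energy above the complex of the two partners at B3LYP-D3(BJ)/def2-SVP in the gas phase. Beside it, on the same geometries, stands a 27.8 kcal/mol barrier in electronic energy above the complex of the two partners at ωB97M-V/def2-TZVP//B3LYP-D3(BJ)/def2-SVP in the gas phase.

Go on to the product end and look again at the same two contacts, now asking what lengths and bond orders they have and where the energy stands. There, at 96% of the stretch of the path in which the bonds change the electronic energy at B3LYP-D3(BJ)/def2-SVP in the gas phase is 9.0 kcal/mol below the complex of the two partners, with C6-C5 at 1.55 Å (bond order 0.93), O4-C7 at 1.63 Å (0.82).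

One question remains, that of the sequence of the two new bonds. Here you compare, for each contact, where on the way its own change takes place. As for that sequence, along the path O4-C7 lags behind C6-C5.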